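`CS(=O)(=O)[N:8]=[N+:3]=[N-:1].COC[CH:9]=[C:2](C)C`

As drawn, N8 of the azide carries a methylsulfonyl group, C2 of the alkene carries two methyl groups, and C9, its partner in the double bond, carries a methoxymethyl group and one hydrogen. The azide is `CS(=O)(=O)[N:8]=[N+:3]=[N-:1]`, a chain of N8, N3 and N1 with a formal positive charge on N3 and a formal negative charge on N1, and the alkene is `COC[CH:9]=[C:2](C)C`. The product is `COC[C@@H:9]1[N:8](S(C)(=O)=O)[N:3]=[N:1][C:2]1(C)C`.

As drawn, from left to right, this step is a 1,3-dipolar cycloaddition of an azide to an alkene.

The two reactants combine into this one molecule, and no atom is lost. Two bonds form: N8-C9 is a new bond between the nitrogen bearing the sulfonyl group and the carbon bearing the methoxymethyl group, and N1-C2 is a new bond between the terminal nitrogen and the carbon with the two methyl groups. N8-N3 drops to a single bond, and C9-C2 drops to a single bond. The ring of the product has five members, three nitrogens in a row and two carbons. The formal charges of the azide have no counterpart in the product, which is drawn neutral at every atom. C2 bears N1, C9 and its two methyl groups on the product side. C9 is drawn there with a defined configuration.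

Electronic energies in the gas phase are used throughout; one set of geometries, optimised at B3LYP-D3(BJ)/def2-SVP, serves both levels; each reaction energy is taken between the separate, relaxed molecules of the two sides. The reaction energy of this step is -33.4 kcal/mol at B3LYP-D3(BJ)/def2-SVP, -23.9 kcal/mol at B3LYP-D3(BJ)/def2-TZVP; that is a shift of +9.5 kcal/mol. Over 636 counted steps of this class, the shift has its median at +6.8 kcal/mol; +6.1 kcal/mol to +8.1 kcal/mol holds eight of ten; this step is among those counted and lies over that span. For a further step of this class, the class's rule gives its reaction energy at B3LYP-D3(BJ)/def2-TZVP as the one at B3LYP-D3(BJ)/def2-SVP plus 6.8 kcal/mol, allowing 1.3 kcal/mol (how far the span above reaches from its median); the margin tells how well the one level can stand in for the other in this class, not how accurate either is. Worked on this step, -33.4 kcal/mol plus 6.8 kcal/mol makes -26.6 kcal/mol; the calculation at B3LYP-D3(BJ)/def2-TZVP has -23.9 kcal/mol, a gap of 2.7 kcal/mol, outside the margin. With the geometries unchanged, a better level, ωB97M-V/def2-TZVP, gives this step a reaction energy of -34.7 kcal/mol.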